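`C[C@:2]12[N:11]=[N:6][C@H:1]([N:3]=[N:9]1)[C:8](CO)=[CH:4]2`

The bonds that have to break are C2-N9 and N3-C1, in the reaction as drawn: `C[C@:2]12[N:11]=[N:6][C@H:1]([N:3]=[N:9]1)[C:8](CO)=[CH:4]2>>C[c:2]1[n:11][n:6][cH:1][c:8](CO)[cH:4]1.[N:3]#[N:9]`. As drawn, from left to right, this step is a retro-Diels-Alder loss of dinitrogen from the bicyclic adduct of an azine and an alkyne.

The reactant, `C[C@:2]12[CH:4]=[C:8](CO)[C@H:1]([N:6]=[N:11]1)[N:3]=[N:9]2`, is a bicycle with two bridgehead carbons, C2 and C1, joined by three bridges of two atoms each: the azo unit of N9 and N3, the azo unit of N11 and N6, and the alkene carbons C4 and C8. The bridgehead C2 carries a methyl group and the bridgehead C1 a hydrogen; of the alkene carbons, C4 carries a hydrogen and C8 a hydroxymethyl group. The product side holds two molecules. One is the pyridazine `C[c:2]1[cH:4][c:8](CO)[cH:1][n:6][n:11]1`, whose six ring atoms are C2, N11, N6, C1, C8 and C4. The other is dinitrogen, `[N:3]#[N:9]`, made up of N3 and N9. No pair of atoms that stands apart in the reactant is bonded on the product side. The change lies in the order of bonds already present. N9-N3, drawn double in the reactant, is a triple bond in dinitrogen. C2-N11, C2-C4, C1-N6 and C1-C8, drawn single in the reactant, gain double-bond character as ring bonds of the pyridazine. N6-N11 and C4-C8, drawn double in the reactant, are ring bonds of the pyridazine as well.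

A reaction energy here is the product side's energy less the reactant side's, taken between the separate, relaxed molecules of the two sides; in this class one molecule becomes two; the geometries, the harmonic frequencies and the energies all come from one level, B3LYP-D3(BJ)/def2-SVP in the gas phase; free energies are for ideal gases at 298.15 K, each species at 1 atm. A correction of -13.8 kcal/mol leads from this step's reaction energy of -58.8 kcal/mol in electronic energy to -72.6 kcal/mol in free energy. By itself the entropy term is -12.9 kcal/mol: each of the two products has translation and rotation of its own, where the one reactant had a single share; the rest of the correction, -0.9 kcal/mol, is zero-point energy and thermal enthalpy. For the 8,144 computed steps of whatever class in which one molecule becomes two, the largest with 24 non-hydrogen atoms, the median correction is -15.1 kcal/mol, four in five from -17.1 kcal/mol to -13.3 kcal/mol; where no class is known, take 15.1 kcal/mol off the electronic reaction energy and keep a margin of 2.0 kcal/mol. That margin comes from the steps counted, most of which lose a small molecule, and does not hold for every class: many steps that split a molecule take off about 18 kcal/mol. Counting this class alone, 44 steps give a median correction of -13.4 kcal/mol, four in five between -14.2 kcal/mol and -13.1 kcal/mol; the step told here stands inside that range. To estimate the reaction energy in free energy of a further step of this class, take 13.4 kcal/mol off its electronic reaction energy and allow 0.8 kcal/mol, that range's farthest reach from its median; neither margin says how accurate a reaction energy is at this level: each measures the spread of the correction. For this step the coarser estimate is -73.9 kcal/mol, the computed value -72.6 kcal/mol: 1.3 kcal/mol away, inside the coarser rule's margin of 2.0 kcal/mol. By the class's rule the estimate is -58.8 kcal/mol less 13.4 kcal/mol, or -72.2 kcal/mol: a gap of 0.4 kcal/mol to the computed -72.6 kcal/mol, inside that rule's margin of 0.8 kcal/mol; here the class's rule comes nearer.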